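The frontier orbital energies of the two molecules are the place to begin, in the step `O=C(C(F)(F)F)[C:8]#[N+:2][S-:7].C/[N:9]=[CH:3]/CC(F)(F)F>>C[N:9]1[C:8](C(=O)C(F)(F)F)=[N:2][S:7][C@H:3]1CC(F)(F)F`. As drawn, from left to right, this step is a 1,3-dipolar cycloaddition of a nitrile sulfide to an imine. Partner A is `O=C([C:8]#[N+:2][S-:7])C(F)(F)F`, which bears N2, S7 and C8, and partner B is `C/[N:9]=[CH:3]/CC(F)(F)F`, which bears C3 and N9. Throughout, energies are given in electronic energy at ωB97X-D/def2-TZVP//B3LYP-D3(BJ)/def2-SVP in the gas phase, unless something else is named, and a barrier is counted from the complex of the two partners. Partner A brings the HOMO of partner A at -7.2 eV at B3LYP-D3(BJ)/def2-SVP and the LUMO of partner A at -3.6 eV at B3LYP-D3(BJ)/def2-SVP. Partner B brings the HOMO of partner B at -7.2 eV at B3LYP-D3(BJ)/def2-SVP and the LUMO of partner B at -0.5 eV at B3LYP-D3(BJ)/def2-SVP. Which pairing of a filled with an empty orbital lies closer? The gap from the HOMO of partner B to the LUMO of partner A at B3LYP-D3(BJ)/def2-SVP, 3.6 eV, is smaller than the gap from the HOMO of partner A to the LUMO of partner B at B3LYP-D3(BJ)/def2-SVP, 6.6 eV.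

Now the structures. C8 carries a carbonyl group with a trifluoromethyl group on it, and N2 links C8 to S7. N9 bears a methyl group, and C3 bears a hydrogen and a methylene group that ends in a trifluoromethyl group. Two bonds form, C8-N9 and S7-C3. C8-N2 is drawn triple in partner A and double in the product, and N9-C3 drops to a single bond. The product contains a five-membered ring. Do the two new bonds form in step, or does one run ahead? Where on the path does the saddle point lie, and which partner gives electrons?

The bond orders are of Wiberg's kind, in the IAO basis and the charges are IAO charges, at B3LYP-D3(BJ)/def2-SVP. The optimised structure has C8-N9 at 2.02 Å and S7-C3 at 3.19 Å at the transition state. Against these stand C8-N9 measuring 1.39 Å at the product end of the path and S7-C3 measuring 1.87 Å. Which of the two new bonds has come further? C8-N9 is further along than S7-C3 at the transition state; the bond order of C8-N9 at the transition state, 0.33, is larger than that of S7-C3, 0.09. C8-N9 stands at 30% of its change in bond order at the transition state, and S7-C3 stands at 10% of its change in bond order. The calculation assigns the step a synchronicity of 0.49 at the transition state. The two drawn multiple bonds show a bond order of 2.06 for C8-N2 at the transition state and a bond order of 1.80 for N9-C3. And the position on the path? The saddle point is early, and the two forming bonds have made 20% of their change in bond order on average at the transition state. As for the electrons, partner B has given up 0.19 e of charge at the transition state.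

What does it cost to bend each partner into shape? The electronic distortion energy of partner B at B3LYP-D3(BJ)/def2-SVP in the gas phase, 1.3 kcal/mol, is smaller than that of partner A, 12.6 kcal/mol. Set beside these costs stands an electronic interaction energy of -18.5 kcal/mol between the two distorted partners at the transition state at B3LYP-D3(BJ)/def2-SVP in the gas phase.

How high is the climb? The calculation gives a barrier of 11.2 kcal/mol in electronic energy above the complex of the two partners at ωB97X-D/def2-TZVP//B3LYP-D3(BJ)/def2-SVP in the gas phase. Where does the step end? The computed path closes with a reaction energy of -36.5 kcal/mol in electronic energy between the minima at the two ends of the path at ωB97X-D/def2-TZVP//B3LYP-D3(BJ)/def2-SVP in the gas phase.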